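Notes to self on this step. What hangs on the reacting atoms in `Clc1ccc([CH:6]=[N+:2]=[N-:9])cc1.C[C:8]#[C:1]Br>>C[C:8]1=[C:1](Br)[C@@H:6](c2ccc(Cl)cc2)[N:2]=[N:9]1`: a para-chlorophenyl ring and a hydrogen on the diazo carbon, a bromine on one alkyne carbon, a methyl group on the other. The step drawn here, read from left to right, is a 1,3-dipolar cycloaddition of a diazo compound to an alkyne.

The diazo compound `Clc1ccc([CH:6]=[N+:2]=[N-:9])cc1` is a chain of three atoms: C6, N2, N9. C6 is the carbon end. It bears the hydrogen and the aryl ring, and it is drawn doubly bonded to N2. N2 is the middle atom, drawn with a formal positive charge. N9 is the terminal nitrogen, drawn with a formal negative charge and bearing no substituent. The chlorine stands on the ring carbon para to the one bonded to C6, and no bond to it changes.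

The alkyne `C[C:8]#[C:1]Br` brings two reacting atoms, C1 and C8, joined by a triple bond. C1 carries the bromine and C8 the methyl group. Neither carbon bears a hydrogen.

Two bonds form. C6-C1 joins the carbon end of the diazo compound to the bromine-bearing alkyne carbon. N9-C8 joins the terminal nitrogen to the methyl-bearing alkyne carbon. C6-N2 drops to a single bond, and C1-C8 drops to a double bond. N2 and N9 are drawn doubly bonded on both sides of the arrow. No bond breaks. At the saddle point the reacting atoms form a ring of five atoms.

New in `C[C:8]1=[C:1](Br)[C@@H:6](c2ccc(Cl)cc2)[N:2]=[N:9]1` is a five-membered ring, and the formal charges are gone. C6 is now a ring carbon with four single bonds, to hydrogen, the aryl ring, C1 and N2, and the structure gives it a defined configuration. The ring double bond between C1 and C8 carries the bromine and the methyl group.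

Counted from the separated molecules; in this class two molecules meet at the saddle point; all at B3LYP-D3(BJ)/def2-SVP, geometries and harmonic frequencies too, as ideal gases at 298.15 K and 1 atm each. The Gibbs free energy of activation is the electronic barrier plus the changes in zero-point energy and thermal enthalpy, plus the entropy term, which is minus the temperature times the change in entropy. In electronic energy 12.2 kcal/mol, in free energy 24.4 kcal/mol: this reaction's correction comes to +12.2 kcal/mol. By itself the entropy term is +11.6 kcal/mol: two molecules that moved freely are one unit at the saddle point, and that motion is now vibration. Four in five of 227 counted reactions of the class show a correction from +11.6 kcal/mol to +14.4 kcal/mol, median +12.8 kcal/mol; here it lies inside that range. For a further reaction of the class: its electronic barrier plus 12.8 kcal/mol, margin 1.6 kcal/mol: enough in at least four of five counted reactions. 12.2 kcal/mol plus 12.8 kcal/mol makes 25.0 kcal/mol; computed: 24.4 kcal/mol; the gap, 0.6 kcal/mol, lies inside the margin.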